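Begin at the reactant end of the path, before any bond has started to change. What do you have in front of you? One molecule, `C[C@@H:8]1[CH:6]=[C:3](Oc2ccccc2)[CH2:9][N:2]=[N:4]1`, and you can walk round its ring atom by atom. Start at the two nitrogens, N2 and N4, which are joined by a double bond. N4 is bonded to C8, and N2 is bonded to C9. From C8 the ring runs on to C6, C6 carries a double bond to C3, and C3 is bonded to C9. Count the atoms and you have a six-membered ring holding two nitrogens and four carbons.

Now look at the whole step, with the reacting atoms labelled: `C[C@@H:8]1[CH:6]=[C:3](Oc2ccccc2)[CH2:9][N:2]=[N:4]1>>C/[CH:8]=[CH:6]/[C:3](Oc1ccccc1)=[CH2:9].[N:2]#[N:4]`. On the right you find two molecules, the diene `C=C(/C=C/C)Oc1ccccc1` and dinitrogen `N#N`. As drawn, from left to right, this step is a retro-Diels-Alder loss of dinitrogen from a 3,6-dihydropyridazine to a diene.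

What sits on the reacting atoms? C8 carries a methyl group and one hydrogen, and it is a stereocentre as drawn. C6 carries one hydrogen. C3 carries a phenoxy group, attached through its oxygen, and none of the atoms of that group bears a label. C9 is a methylene carbon with two hydrogens. N2 and N4 carry no substituent at all. Notice that the two carbons bound to nitrogen differ: C8 has the methyl group, and C9 has hydrogens alone. The phenoxy group stands on the ring carbon next to C9.

Which bonds change? Two bonds break, C8-N4 and C9-N2, and those two breaks release the nitrogens from the carbon skeleton. Does any new connection between atoms appear? None does; everything else is a change of bond order between atoms that are already neighbours. N2-N4 rises to a triple bond. C8-C6 rises to a double bond, and so does C3-C9. C6-C3 drops to a single bond.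

What are you left with on the carbon side? An open chain of four carbons, C8, C6, C3 and C9, with a double bond at each end and a single bond in the middle. C8 is a stereocentre no more, and the methyl group and C3 are drawn trans across C8-C6. C9 is now a terminal methylene carbon, and the phenoxy group remains on C3.

How far a bond has come means the share that it has made of its change in Wiberg bond order between the path's two ends; energies are electronic, at B3LYP-D3(BJ)/def2-SVP, in the gas phase, counted from the minimum at the reactant end of the path. The barrier comes to 8.7 kcal/mol, the reaction energy to -34.1 kcal/mol. At the saddle point C8-N4 measures 1.83 Å (bond order 0.57) and C9-N2 measures 1.82 Å (bond order 0.60). 37%: so far, on the mean, the two breaking bonds have come at the saddle point; over 274 steps of the class, computed alike, the median is 38%, and the middle eight tenths run from 35% to 41%: this step lies inside that span. These steps split at their median reaction energy, -31.5 kcal/mol: the more downhill half has its saddle points at a median of 38%, the other half at 39%: within a point of each other: in this class the two halves do not part; this step is of the more downhill half. Three classes, computed alike and ordered by their median reaction energies, each with that median and, behind it, the median of how far the bonds have come at its saddle points: this step's own class, 274 steps: -31.5 kcal/mol, 38%; 36 steps of the kind a transfer of two hydrogens from an amine borane to an imine: -19.1 kcal/mol, 38%; 74 steps of the kind a loss of dinitrogen from a 2,5-disubstituted tetrazole to a nitrile imine: +20.4 kcal/mol, 68%. Within 3 points of the median of this step's class: there lie eight of ten or more of its steps, and so much a next step of the class has to allow for.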